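The first structure, `C=C(N)CC=C=O`, with labels `C=[C:9](C[CH:8]=[C:7]=[O:6])[NH2:2]`, is an open chain without any ring. At one side of it C9 has three neighbours: a terminal methylene group, held by a double bond, the amino nitrogen N2, held by a single bond, and a methylene carbon of the chain. That methylene carbon is bonded to C8, which bears one hydrogen and is doubly bonded to C7. C7 is doubly bonded to O6 as well and has no further neighbour, so the two double bonds at C7 are cumulated. What does the opening step change? In the calculation, in step 1 C8-C9 and C7-N2 form and C9-N2 breaks. The amino group is bonded to C9 in the reactant and to C7 in the product. C8 and C9, which have the methylene carbon between them in the reactant, are bonded directly in the product. No atom is added or removed, and the two sides of this step are isomers.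

The product is `C=C1CC1C(N)=O`, with labels `C=[C:9]1C[CH:8]1[C:7](=[O:6])[NH2:2]`. Three things can be read off it. C9, the methylene carbon and C8 now close a three-membered ring, on which C9 keeps its double bond to the terminal methylene group. C7 stands outside that ring as a substituent on C8; it carries O6 by a double bond and N2 by a single bond, which is a primary amide group. C8-C7 drops to a single bond in the drawing.

At the saddle point the reacting atoms C9, N2, C7 and C8 form a ring of four atoms. How far apart are the atoms of the changing bonds in this picture? The optimised structure has lengths of 2.02 Å for C9-N2 and 1.98 Å for C8-C9 and 1.50 Å for C7-N2 at the saddle point of step 1. Distances alone do not say what each contact is worth as a bond. On the measures used for that: bond orders are Wiberg bond orders in the IAO basis and charges are IAO charges, at B3LYP-D3(BJ)/def2-SVP on the data set's geometries. The breaking bond shows a C9-N2 bond order of 0.37 at the saddle point of step 1, and the two forming bonds show a C8-C9 bond order of 0.43 and a C7-N2 bond order of 0.86. For the fourth bond of the ring the calculation finds a C8-C7 bond order of 1.27.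

The labels are carried from one step into the next, so that an atom has one label throughout. Where a molecule has several like atoms, which of them gets the label is our convention, no finding.

With that said, the second step can be read on the amide. In its reactant O6 is bonded to C7 alone, and C9 and C8 are neighbours in the three-membered ring. What changes here? By the computed structures, in step 2 C9-O6 forms and C9-C8 breaks. The product is `C=C1CC=C(N)O1`, with labels `C=[C:9]1C[CH:8]=[C:7]([NH2:2])[O:6]1`. The three-membered ring has opened and a five-membered ring has closed in its place; its members are O6, C9, the methylene carbon, C8 and C7. C9 carries the terminal methylene group outside the ring and is bonded to the ring oxygen O6. C7-C8 rises to a double bond inside the ring, and C7-O6 drops to a single bond. N2 is bonded to C7 on both sides of this step, and C8 bears one hydrogen on both. Again the two sides are isomers.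

At the saddle point of this step the reacting atoms C9, O6, C7 and C8 form a ring of four atoms. The optimised geometry there has lengths of 2.17 Å for C9-O6 and 2.09 Å for C9-C8 at the saddle point of step 2. What are these contacts worth as bonds? The forming bond shows a C9-O6 bond order of 0.26, and the breaking bond a C9-C8 bond order of 0.39. The two bonds whose drawn order changes have a C7-C8 bond order of 1.26 and a C7-O6 bond order of 1.41.

From the first structure to the last, by the labels: C7-N2 and C9-O6 are there at the end and were not at the start; C9-N2 was there at the start and is not at the end; C8-C9 forms and breaks again on the way.

How high is each barrier, and how does the last structure compare in energy with the first?

A barrier counts from the molecule before its step, optimised on its own; all energies are electronic energies, without zero-point or thermal corrections, at B3LYP-D3/TZVP in the gas phase. Bond orders and charges are ours, at B3LYP-D3(BJ)/def2-SVP on the RGD1 data set's geometries; the energies, at B3LYP-D3/TZVP, are the set's own; it tied each saddle point to its reaction by a trained classifier and reports no path followed from any of them at a DFT level. The data set lists step 1 in the opposite direction: there the side told here as the reactant is listed as the product, and the barrier told here is counted from the data set's own energies of the saddle point and of that side. Each step is an entry of its own in the data set; we have joined them: one entry's product is the next entry's reactant, and its energies in the two entries agree within 0.05 kcal/mol. Whether a molecule would take this road, the numbers do not say. Step by step, in kcal/mol from the starting molecule, a minus sign for below: barrier 61.8, saddle point 61.8, product -0.3; barrier 53.6, saddle point 53.3, product -2.8.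

A first group of statements concerns the end of the chain and the comparison of its two barriers. This chain ends 2.8 kcal/mol below the starting molecule. Judged by electronic energy, step 1 is the slowest step of this chain: its barrier, 61.8 kcal/mol, is the largest, and it is also the largest rise to any later saddle point.

A second group concerns the heights of the two saddle points. The saddle point of step 2 lies 53.3 kcal/mol above the starting molecule: the product of step 1 lies 0.3 kcal/mol below the starting molecule, and step 2's barrier of 53.6 kcal/mol comes on top of that. The saddle point of step 1, 61.8 kcal/mol above the starting molecule, is the highest point of this chain.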